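In the reaction below, what does the transition state look like around the methyl carbon, and how high does the barrier lie? The drawn reaction is `[c:8]1([O-:1])c(C(Nc2cc(Br)ccc2)=O)cc([N+]([O-])=O)cc1.[CH3:9][Br:7]>>[CH3:9][O:1][c:8]1c(C(=O)Nc2cc(ccc2)Br)cc([N+]([O-])=O)cc1.[Br-:7]`. What happens here is a halide displacement at carbon by an aryloxide.

The substrate, `Brc1cc(ccc1)NC(c1cc(cc[c:8]1[O-:1])[N+](=O)[O-])=O`, carries a formal negative charge on O1, and O1 is bonded to the ring carbon C8. One ring neighbour of C8 bears an amide group, whose nitrogen holds a second ring with a bromine atom on it; a nitro group stands para to C8. The bromomethane, `[CH3:9][Br:7]`, is simple to read: C9 bears three hydrogens and Br7, and nothing else. Between the two sides, O1-C9 forms and C9-Br7 breaks. In the product, O1 carries C9 as a methyl group, and Br7 is a bromide ion with no bond to carbon.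

Two lengths give the scale for what lies between: C9-Br7 measuring 1.95 Å at the path's reactant end, and O1-C9 measuring 1.44 Å at the product end of the path. How long are these two bonds at the saddle point? Do O1, C9 and Br7 stand in a line there? How much bonding do the two bonds show, and what of C8-O1, the bond from the ring to the oxygen? Which partner gives up electrons?

The optimised structure shows an O1-C9 length of 1.91 Å and C9-Br7 at 2.47 Å at the saddle, with O1-C9-Br7 at 178° at the transition state. Throughout, bond orders (Wiberg) and charges were computed with GFN2-xTB. For the bonding, the computation gives a bond order of 0.39 for O1-C9 in the transition state and a bond order of 0.51 for C9-Br7, beside a bond order of 1.32 for C8-O1. On the electrons, the substrate has given up charge at the transition state, and the bromomethane has taken up charge at the transition state.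

That leaves the height of this saddle point. From here on, the measure is gas-phase electronic energy, from the complex of both partners, if nothing else is said. The geometries and energies rest on a neural network potential named OrbMol v2. For this step the calculation arrives at a barrier of 19.8 kcal/mol. A single initial conformer lies behind the barrier. The potential imitates ωB97M-V with def2-TZVPD.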